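`Br[C:1]([CH:2]=[CH2:8])=[CH2:3].COC(=O)[C:9](SC)=[CH2:4]`

You asked: what does putting a methylthio group on C9, in place of a fluoro group, do to this cycloaddition?

Let us begin with what is drawn. The methylthio member is `Br[C:1]([CH:2]=[CH2:8])=[CH2:3].COC(=O)[C:9](SC)=[CH2:4]>>COC(=O)[C@@:9]1(SC)[CH2:3][C:1](Br)=[CH:2][CH2:8][CH2:4]1`, and the fluoro member is `Br[C:1]([CH:2]=[CH2:8])=[CH2:3].COC(=O)[C:9](F)=[CH2:4]>>COC(=O)[C@:9]1(F)[CH2:3][C:1](Br)=[CH:2][CH2:8][CH2:4]1`. The diene `[CH2:8]=[CH:2][C:1](=[CH2:3])Br` carries bromine on C1, one of its inner carbons, and its two ends are C3 and C8. The other molecule is `[CH2:4]=[C:9](SC)C(=O)OC` or `[CH2:4]=[C:9](F)C(=O)OC`. Its double bond is C4-C9, where C4 is a methylene end and C9 holds the ester group and the varied group. Two bonds form, C8-C4 and C3-C9, so a six-membered ring closes. C2-C1 rises to a double bond, while C8-C2, C1-C3 and C4-C9 each drop to a single bond. The varied group therefore stands directly on an atom that gains a bond.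

The forecaster reasoned that the ester group would pull electron density out of the double bond. The forecaster expected negative charge to build at C9. It reasoned that the lone pairs of fluorine would repel that charge. Fluorine should also push electron density into the double bond and partly cancel the ester. The forecaster thought that a large and soft sulfur atom would accommodate that charge. Donation from sulfur should be weaker than donation from fluorine. The forecaster concluded that the methylthio member would have the lower barrier, and it guessed a size for the gap between the two.

Unless something else is named, an energy here is an electronic energy at ωB97M-V/def2-TZVP on geometries from B3LYP-D3(BJ)/def2-SVP in the gas phase, and a barrier is counted from the separated molecules. On this pair of barriers, the blind forecast that the methylthio member would have the lower barrier holds: the barrier in electronic energy above the separated molecules at ωB97M-V/def2-TZVP//B3LYP-D3(BJ)/def2-SVP in the gas phase for the methylthio member, 15.2 kcal/mol, is lower than that for the fluoro member, 19.2 kcal/mol. The blind forecast of 1.5 kcal/mol for the gap by which the methylthio member would lie below the other, both barriers taken in electronic energy above the separated molecules at ωB97M-V/def2-TZVP//B3LYP-D3(BJ)/def2-SVP in the gas phase, came out 2.5 kcal/mol too small. With the methylthio group in place of the fluoro group on C9, the calculation finds that the barrier in electronic energy above the separated molecules at ωB97M-V/def2-TZVP//B3LYP-D3(BJ)/def2-SVP in the gas phase of the methylthio member lies 4.0 kcal/mol below that of the fluoro member.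

Now let us look at each transition state. Charges are IAO charges and bond orders are Wiberg bond orders in the IAO basis, at B3LYP-D3(BJ)/def2-SVP. The new bond at C9 is C3-C9, and its partner is C8-C4. For the methylthio member, at the transition state of the methylthio member, C3-C9 is less advanced than C8-C4. How evenly do the two forming bonds change? The synchronicity at the transition state of the methylthio member, 0.37, is smaller than that at the transition state of the fluoro member, 0.77. The two members are about the same in the mean share of their change in bond order that the two forming bonds have made and the charge on C8, all at the transition state. Along the path, the transition state is early in both members.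

Next come the charges, beginning with the atom that carries the varied group. The charge on C9 at the transition state of the fluoro member, 0.24 e, is more positive than that at the transition state of the methylthio member, -0.19 e. Its partner in the new bond is C3, and the charge on C3 at the transition state of the fluoro member, -0.28 e, is more positive than that at the transition state of the methylthio member, -0.32 e.

The step ends in the products `COC(=O)[C@]1(SC)CCC=C(Br)C1` and `COC(=O)[C@@]1(F)CCC=C(Br)C1`, and the reaction energy in electronic energy between the separate, relaxed molecules of the two sides at ωB97M-V/def2-TZVP//B3LYP-D3(BJ)/def2-SVP in the gas phase for the fluoro member, -50.0 kcal/mol, and that for the methylthio member, -49.9 kcal/mol, are about the same. Both barriers can also be read at the level used for the geometries, where the barrier in electronic energy above the separated molecules at B3LYP-D3(BJ)/def2-SVP in the gas phase for the fluoro member, 12.7 kcal/mol, is higher than that for the methylthio member, 6.2 kcal/mol.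

One reacting atom of the dienophile remains, the methylene end C4. The charge on C4 at the transition state of the fluoro member, -0.29 e, is more negative than that at the transition state of the methylthio member, -0.24 e. Does the charge on C4 at the transition state go along with the barrier?

In this pair the lower barrier in electronic energy above the separated molecules at ωB97M-V/def2-TZVP//B3LYP-D3(BJ)/def2-SVP in the gas phase goes with the less negative charge on C4 at the transition state.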